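The bonds to be made and broken are read off `C/[N:6]=[CH:5]/C.C=[CH:4][NH:2]C>>C=[CH:4][N:6](C)[C@H:5](C)[NH:2]C`: N2-C5 and C4-N6 form, and N2-C4 breaks. C5-N6 drops to a single bond. One molecule, `C/[CH:5]=[N:6]/C`, carries a methyl group on N6 and another on C5, which also holds one hydrogen. In the other, `C=[CH:4][NH:2]C`, N2 bears a methyl group and a hydrogen, and C4 bears a methylene end through a double bond. In the product, N6 holds C4, C5 and its methyl group, while C5 holds N2, its methyl group and its hydrogen. N2 keeps both of its substituents, and the double bond to the methylene end stands on both sides of the arrow. At the saddle point, N2, C4, N6 and C5 form a ring of four atoms.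

That saddle point and the minima on both sides were optimised at B3LYP-D3(BJ)/def2-SVP. Two further levels, B3LYP/def2-SVP and ωB97M-V/def2-TZVP, are single points on those geometries. How high is the saddle point above the separated molecules, and how far does that number differ from level to level? For the energies, the level is B3LYP-D3(BJ)/def2-SVP in the gas phase and the energies are given in electronic energy, unless something else is named; a barrier is counted from the separated molecules. The shifts come first, beginning with the first single-point level: in electronic energy in the gas phase, the change from B3LYP-D3(BJ)/def2-SVP to B3LYP/def2-SVP//B3LYP-D3(BJ)/def2-SVP raises the barrier, counted from the separated molecules, by 7.5 kcal/mol. For the second single-point level, in electronic energy in the gas phase, the change from B3LYP-D3(BJ)/def2-SVP to ωB97M-V/def2-TZVP//B3LYP-D3(BJ)/def2-SVP moves the barrier, counted from the separated molecules, by 0.7 kcal/mol, which counts as about the same. The barriers themselves come next, with the geometry's own level at the head of the sequence: on the geometries optimised at B3LYP-D3(BJ)/def2-SVP, the saddle point's and those of the minima on both sides, the barrier in electronic energy above the separated molecules in the gas phase comes to 59.6 kcal/mol at B3LYP-D3(BJ)/def2-SVP, 67.1 kcal/mol at B3LYP/def2-SVP and 60.3 kcal/mol at ωB97M-V/def2-TZVP.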